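In `N#Cc1cccc([C:7]2=[C:10](Cl)[C:1](=[O:8])[C:9](=[O:5])[O:4]2)c1>>N#Cc1cccc([C:7]([C:10](Cl)=[C:1]=[O:8])=[O:4])c1.[C-:9]#[O+:5]`, two bonds have to break, O4-C9 and C9-C1, and both belong to the five-membered ring of the reactant. That ring holds C7, C10, C1, C9 and O4; C7 carries the aryl ring with its cyano group, and C10 carries the chlorine. No bond has to be made between atoms that start apart. What has to be made is bond order: O4-C7 rises to a double bond, C1-C10 rises to a double bond and C9-O5 rises to a triple bond, while C10-C7 drops to a single bond. C9 and O5 leave as carbon monoxide, and C10, C1 and O8 make up the ketene end of the product. As drawn, from left to right, this step is a loss of carbon monoxide from a furan-2,3-dione to an alpha-oxoketene.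

The saddle point and the minima on both sides were optimised at B3LYP-D3(BJ)/def2-SVP, and every other level in this discussion is a single point on those geometries. The discussion covers this one saddle point at five levels. How high is the barrier to breaking O4-C9 and C9-C1 at the geometry's own level? How far does that number differ at the other levels, and how far does the energy of the product side differ?

Unless something else is named, an energy here is an electronic energy at B3LYP-D3(BJ)/def2-SVP in the gas phase, and a barrier is counted from the reactant at its lowest located minimum. Two of the other levels keep the basis set of the geometry's own level, and they come first. Going from B3LYP-D3(BJ)/def2-SVP to PBE0-D3(BJ)/def2-SVP//B3LYP-D3(BJ)/def2-SVP, in electronic energy in the gas phase, raises the barrier, counted from the reactant at its lowest located minimum, by 6.9 kcal/mol. In that basis set too, going from B3LYP-D3(BJ)/def2-SVP to ωB97X-D/def2-SVP//B3LYP-D3(BJ)/def2-SVP, in electronic energy in the gas phase, raises the barrier, counted from the reactant at its lowest located minimum, by 4.0 kcal/mol. The remaining two levels share a second basis set. Going from B3LYP-D3(BJ)/def2-SVP to M06-2X/def2-TZVP//B3LYP-D3(BJ)/def2-SVP, in electronic energy in the gas phase, moves the barrier, counted from the reactant at its lowest located minimum, by 0.5 kcal/mol, which counts as about the same. Last in the series, going from B3LYP-D3(BJ)/def2-SVP to ωB97M-V/def2-TZVP//B3LYP-D3(BJ)/def2-SVP, in electronic energy in the gas phase, lowers the barrier, counted from the reactant at its lowest located minimum, by 2.2 kcal/mol.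

Now the barriers themselves, taken in the same order of levels and starting from the geometry's own. The optimised saddle point carries a barrier in electronic energy above the reactant at its lowest located minimum at B3LYP-D3(BJ)/def2-SVP in the gas phase that comes to 34.1 kcal/mol. The first of the single points gives a barrier in electronic energy above the reactant at its lowest located minimum at PBE0-D3(BJ)/def2-SVP//B3LYP-D3(BJ)/def2-SVP in the gas phase that comes to 41.0 kcal/mol. The second has a barrier in electronic energy above the reactant at its lowest located minimum at ωB97X-D/def2-SVP//B3LYP-D3(BJ)/def2-SVP in the gas phase that comes to 38.0 kcal/mol. Next stands a barrier in electronic energy above the reactant at its lowest located minimum at M06-2X/def2-TZVP//B3LYP-D3(BJ)/def2-SVP in the gas phase that comes to 33.5 kcal/mol. The series closes with a barrier in electronic energy above the reactant at its lowest located minimum at ωB97M-V/def2-TZVP//B3LYP-D3(BJ)/def2-SVP in the gas phase that comes to 31.9 kcal/mol.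

The product side remains: the alpha-oxoketene and carbon monoxide as separate molecules, set against the furan-2,3-dione. The geometry's own level gives a reaction energy in electronic energy between the separate, relaxed molecules of the two sides at B3LYP-D3(BJ)/def2-SVP in the gas phase that comes to 27.8 kcal/mol. The first single point has a reaction energy in electronic energy between the separate, relaxed molecules of the two sides at PBE0-D3(BJ)/def2-SVP//B3LYP-D3(BJ)/def2-SVP in the gas phase that comes to 35.9 kcal/mol. The second gives a reaction energy in electronic energy between the separate, relaxed molecules of the two sides at ωB97X-D/def2-SVP//B3LYP-D3(BJ)/def2-SVP in the gas phase that comes to 27.6 kcal/mol. Next stands a reaction energy in electronic energy between the separate, relaxed molecules of the two sides at M06-2X/def2-TZVP//B3LYP-D3(BJ)/def2-SVP in the gas phase that comes to 20.6 kcal/mol. The last entry in the series is a reaction energy in electronic energy between the separate, relaxed molecules of the two sides at ωB97M-V/def2-TZVP//B3LYP-D3(BJ)/def2-SVP in the gas phase that comes to 19.3 kcal/mol.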